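`C[C:6]1(C)[S:9][CH:5]=[CH:7][CH:1]=[C:3]1C=O>>C[C:6](C)=[C:3](C=O)/[CH:1]=[CH:7]\[CH:5]=[S:9]`

`C[C:6]1(C)[CH:3]=[CH:1][CH:7]=[CH:5][S:9]1>>C[C:6](C)=[CH:3]/[CH:1]=[CH:7]\[CH:5]=[S:9]`

The two reactions shown share their class: either one, taken from left to right as drawn, is a six-electron ring opening of a 2H-thiopyran, in which the bond from sulfur to the saturated ring carbon breaks, to an open-chain thiocarbonyl compound with a cis middle double bond.

One thing separates the two structures: the formyl member has a formyl group on C3, and the hydrogen member has a hydrogen there. Left-hand side, in both: a six-membered ring of one sulfur and five carbons, with one saturated ring carbon that bears two methyl groups. Going round the ring, the atoms are S9, C5, C7, C1, C3 and C6, and C6 is the saturated carbon. Right-hand side, in both: an open chain with the two methyl groups on C6 at one end and S9 as thiocarbonyl sulfur at the other. Reading the two sides as drawn, S9-C6 is lost. S9-C5, C6-C3 and C1-C7 each rise to a double bond. C3-C1 and C7-C5 each drop to a single bond. The changed group stands on C3 on both sides, directly on an atom whose bonds change. On the left, C3 is bonded to C6, one end of S9-C6, and S9 is two bonds from C3. On the right, C3 is one end of the double bond C6-C3, and S9 is four bonds from C3.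

The same structures, those optimised at B3LYP-D3(BJ)/def2-SVP, are used at both levels; neither the kind of energy nor the medium changes: each number is an electronic reaction energy in the gas phase; one definition serves both members: right-hand side less left-hand side, taken between the reactant and the product, each at its lowest located minimum; a difference of 1.0 kcal/mol or less is too close to call; above that, the lower reaction energy is the more negative or less positive one.

The formyl member's reaction energy at B3LYP/def2-SVP amounts to 18.2 kcal/mol, the hydrogen member's to 6.4 kcal/mol: the hydrogen member is lower in reaction energy by 11.8 kcal/mol.

The reaction energies at B3LYP-D3(BJ)/def2-SVP are 21.0 kcal/mol (the formyl member) and 10.9 kcal/mol (the hydrogen member); the two differ by 10.1 kcal/mol, with the hydrogen member the lower.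

The difference, the hydrogen member's reaction energy less the formyl member's, is what a formal exchange would cost or give: the hydrogen member's reaction forwards together with the formyl member's backwards.

Putting B3LYP-D3(BJ)/def2-SVP in place of B3LYP/def2-SVP shifts the formyl member's reaction energy by +2.8 kcal/mol and the hydrogen member's by +4.5 kcal/mol; with its sign, the difference is -11.8 kcal/mol before and -10.1 kcal/mol after the change, 1.7 kcal/mol apart.

From 242 reactions of this class 263 pairs were formed and counted: by size, reaction energies shift by 3.0 kcal/mol in the median and differences change by 0.3 kcal/mol; eight in ten differences change by no more than 1.5 kcal/mol; for the 220 pairs that can be ranked at B3LYP/def2-SVP, the ranking at B3LYP-D3(BJ)/def2-SVP is the same in 215, reversed in none and too close to call in 5; that count includes this pair.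

Looking ahead to the next pair of this class, take the difference as it stands at B3LYP/def2-SVP and use that value at B3LYP-D3(BJ)/def2-SVP: eight pairs out of ten stay within 1.5 kcal/mol; of the 220 ranked pairs the ranking survives in 215; one reaction energy alone shifts by 3.0 kcal/mol in the median, at least double the 0.3 kcal/mol of a difference; whether either level is right in itself, these counts do not say.

This pair: a change of 1.7 kcal/mol in the difference, outside the 1.5 kcal/mol that covers eight pairs in ten; the hydrogen member stays the lower member, at B3LYP/def2-SVP and at B3LYP-D3(BJ)/def2-SVP.

How often such an estimate holds was counted on some computed cases of the class; for further cases it may hold less often.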